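Which bonds have to be made and broken when `C[C@@H:9](c1c(F)c(F)c(F)c(F)c1F)[c:4]1[n:5][o:8][c:2](=O)[o:1]1>>C[C@@H:9](c1c(F)c(F)c(F)c(F)c1F)[N:5]=[C:4]=[O:1].O=[C:2]=[O:8]` is read from left to right?

As drawn, from left to right, this step is a loss of carbon dioxide from a dioxazolone to an isocyanate (the Lossen type).

One bond forms, C9-N5, and three break: C9-C4, N5-O8 and C2-O1. In the same step C4-O1 rises to a double bond, and so does O8-C2. Let us now place each of these atoms in the molecules.

The left side holds one molecule, `C[C@H:9]([c:4]1[n:5][o:8][c:2](=O)[o:1]1)c1c(F)c(F)c(F)c(F)c1F`. Its heterocycle is a five-membered ring of two carbons and three heteroatoms. Going round it, C4 is bonded to N5, N5 to O8, O8 to C2, C2 to O1, and O1 back to C4. So N5 has two ring neighbours, C4 and O8, and O1 has two, C4 and C2. C2 also carries a carbonyl oxygen outside the ring. This oxygen has no label, and it stays on C2 throughout. C4 carries the ring's one substituent, attached through C9.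

C9 is a stereocentre with four different partners: a hydrogen, a methyl group, a pentafluorophenyl ring and C4. The pentafluorophenyl ring has fluorine on each of its five carbons that are free of C9. No bond to hydrogen or fluorine is on the list of changes.

The right side holds two molecules. In the isocyanate `C[C@H:9]([N:5]=[C:4]=[O:1])c1c(F)c(F)c(F)c(F)c1F`, the new bond joins C9 to N5, and C4 now bears just two partners, N5 and O1, with a double bond to each. C9 is drawn with its hydrogen, methyl group and pentafluorophenyl ring in the same arrangement, with N5 standing in the place of C4. In carbon dioxide, `O=[C:2]=[O:8]`, C2 now bears two doubly bonded oxygens, O8 and the former carbonyl oxygen.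

B3LYP-D3(BJ)/def2-SVP, gas phase, for energies, geometries and harmonic frequencies alike; in this class one molecule passes through the saddle point, and both barriers count from the reactant at its lowest located minimum.

Added here is the change in zero-point energy, the energy that a molecule's vibrations keep even at absolute zero.

This reaction's barrier: 38.2 kcal/mol in electronic energy, 35.1 kcal/mol with zero-point energy; the correction is -3.1 kcal/mol.

Four in five of 233 counted reactions of the class show a correction from -3.3 kcal/mol to -3.0 kcal/mol, median -3.2 kcal/mol.

What to try on a further reaction of the class: take off 3.2 kcal/mol, allow a margin of 0.2 kcal/mol; at least four cases in five stayed inside that.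

Here: 35.0 kcal/mol with the median correction, 35.1 kcal/mol by the calculation: 0.1 kcal/mol apart, inside the margin.

How often such an estimate holds was counted on some computed cases of the class; for further cases it may hold less often.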